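In `CS(=O)(=O)[N:3]=[N+:1]=[N-:4].COC[C:8](C(=O)OC)=[CH2:5]>>COC[C@:8]1(C(=O)OC)[N:4]=[N:1][N:3](S(C)(=O)=O)[CH2:5]1` the bonds that have to be made are N3-C5 and N4-C8. The step drawn here, read from left to right, is a 1,3-dipolar cycloaddition of an azide to an alkene. The azide is methanesulfonyl azide. Its chain of three nitrogens runs N3, N1, N4: N3 carries the sulfonyl group, whose sulfur bears a methyl group and two oxygens, while N1 in the middle has the formal positive charge and N4 at the end has the formal negative charge. The alkene has a methylene end, C5, with two hydrogens on it. Its other end, C8, carries a methyl ester group and a methoxymethyl group. N3-C5 joins the sulfonyl-bearing nitrogen to the methylene end, and N4-C8 joins the terminal nitrogen to the carbon with the two groups. C5-C8 drops to a single bond, N3-N1 drops to a single bond, and no bond breaks outright. The product is a ring of five atoms, C8, N4, N1, N3 and C5, and it is drawn with no formal charges. C8 is bonded there to C5, N4, the ester carbon and the methylene carbon of the methoxymethyl group. These are four different neighbours, and the product is drawn as one mirror form. As its zero a barrier has the separated molecules; the structures are the gas-phase ones throughout, and a solvent model is laid on them in single-point calculations; all barriers rest on electronic energies from B3LYP-D3(BJ)/def2-SVP. From a conductor-like polarizable continuum model of acetonitrile to the SMD (solvation model based on density) continuum model of acetonitrile this step's barrier goes from 12.2 kcal/mol to 10.6 kcal/mol; that makes a shift of -1.6 kcal/mol. With 647 steps of this class counted, the median shift of the barrier is -1.4 kcal/mol; eight of ten lie between -1.7 kcal/mol and -1.0 kcal/mol; this step belongs to those counted and lies within that span. If a further step of this class is in question, the barrier in the conductor-like model of acetonitrile less 1.4 kcal/mol serves as the estimate of the one in the SMD model of acetonitrile; the margin on that is 0.4 kcal/mol, the farthest that the span runs from its median; such a margin leaves each model's own error aside. Taking this step as the case, 12.2 kcal/mol less 1.4 kcal/mol is 10.8 kcal/mol; in the SMD model of acetonitrile the calculation finds 10.6 kcal/mol, a distance of 0.2 kcal/mol, inside the margin; had nothing been taken off, 1.6 kcal/mol would lie between the two. On the same geometries the more reliable ωB97M-V/def2-TZVP puts this step's gas-phase barrier 7.5 kcal/mol higher than B3LYP-D3(BJ)/def2-SVP does.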